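`C/[CH:2]=[CH:8]/[CH:3]=[CH2:1].C[C:4](C(=O)C(F)(F)F)=[CH2:6]`

We draw the ring of six reacting atoms at the saddle point on the board: C1, C3, C8, C2, C6 and C4, taken from the reaction `C/[CH:2]=[CH:8]/[CH:3]=[CH2:1].C[C:4](C(=O)C(F)(F)F)=[CH2:6]>>C[C@H:2]1[CH:8]=[CH:3][CH2:1][C@:4](C)(C(=O)C(F)(F)F)[CH2:6]1`.

As drawn, from left to right, this step is a Diels-Alder reaction.

Let us read the structures. The diene carries a methyl group on C2. In the other molecule, C4 bears a methyl group and a trifluoroacetyl group, and C6 is a methylene end. Two bonds form, C1-C4 and C2-C6. C3-C8 rises to a double bond, while C1-C3, C8-C2 and C4-C6 each drop to a single bond. The saddle point we are looking at is exo and s-cis, with trifluoroacetyl as the reference group. It was located at B3LYP-D3(BJ)/def2-SVP, along with the minima on both sides, and every other level is a single point on those structures.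

So our questions are these. How high is this saddle point, and what does each level make of it? For the energies, unless the sentence names something else, read every energy as electronic energy at B3LYP-D3(BJ)/def2-SVP in the gas phase and every barrier as measured from the separated molecules. The calculation arrives at a barrier that comes to 9.7 kcal/mol in electronic energy above the separated molecules at B3LYP-D3(BJ)/def2-SVP in the gas phase.

Now we take the other levels, one functional after another, one basis set after another. Our opening single point yields a barrier that comes to 20.5 kcal/mol in electronic energy above the separated molecules at B3LYP/6-31G(d)//B3LYP-D3(BJ)/def2-SVP in the gas phase. A second one brings a barrier that comes to 20.9 kcal/mol in electronic energy above the separated molecules at B3LYP/def2-SVP//B3LYP-D3(BJ)/def2-SVP in the gas phase. With the third we have a barrier that comes to 14.3 kcal/mol in electronic energy above the separated molecules at B3LYP-D3(BJ)/def2-TZVP//B3LYP-D3(BJ)/def2-SVP in the gas phase. The fourth brings a barrier that comes to 14.0 kcal/mol in electronic energy above the separated molecules at M06-2X/6-311+G(d,p)//B3LYP-D3(BJ)/def2-SVP in the gas phase. The fifth yields a barrier that comes to 11.5 kcal/mol in electronic energy above the separated molecules at PBE0-D3(BJ)/def2-TZVP//B3LYP-D3(BJ)/def2-SVP in the gas phase.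

Now the far end of the path. What separates the product from the two reactants at each level? We start from a -40.3 kcal/mol reaction energy in electronic energy between the separate, relaxed molecules of the two sides at B3LYP-D3(BJ)/def2-SVP in the gas phase. The first two single points yield a -29.5 kcal/mol reaction energy in electronic energy between the separate, relaxed molecules of the two sides at B3LYP/6-31G(d)//B3LYP-D3(BJ)/def2-SVP in the gas phase and a -29.8 kcal/mol reaction energy in electronic energy between the separate, relaxed molecules of the two sides at B3LYP/def2-SVP//B3LYP-D3(BJ)/def2-SVP in the gas phase. The third brings a -31.4 kcal/mol reaction energy in electronic energy between the separate, relaxed molecules of the two sides at B3LYP-D3(BJ)/def2-TZVP//B3LYP-D3(BJ)/def2-SVP in the gas phase. The fourth and fifth bring a -42.1 kcal/mol reaction energy in electronic energy between the separate, relaxed molecules of the two sides at M06-2X/6-311+G(d,p)//B3LYP-D3(BJ)/def2-SVP in the gas phase and a -42.7 kcal/mol reaction energy in electronic energy between the separate, relaxed molecules of the two sides at PBE0-D3(BJ)/def2-TZVP//B3LYP-D3(BJ)/def2-SVP in the gas phase.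

Back at the saddle point, how does each level stand against the one that located it? We keep the same order. Here, going from B3LYP-D3(BJ)/def2-SVP to B3LYP/6-31G(d)//B3LYP-D3(BJ)/def2-SVP, in electronic energy in the gas phase, raises the barrier, counted from the separated molecules, by 10.8 kcal/mol. Next, going from B3LYP-D3(BJ)/def2-SVP to B3LYP/def2-SVP//B3LYP-D3(BJ)/def2-SVP, in electronic energy in the gas phase, raises the barrier, counted from the separated molecules, by 11.2 kcal/mol. Then, going from B3LYP-D3(BJ)/def2-SVP to B3LYP-D3(BJ)/def2-TZVP//B3LYP-D3(BJ)/def2-SVP, in electronic energy in the gas phase, raises the barrier, counted from the separated molecules, by 4.6 kcal/mol. After that, going from B3LYP-D3(BJ)/def2-SVP to M06-2X/6-311+G(d,p)//B3LYP-D3(BJ)/def2-SVP, in electronic energy in the gas phase, raises the barrier, counted from the separated molecules, by 4.3 kcal/mol. Finally, going from B3LYP-D3(BJ)/def2-SVP to PBE0-D3(BJ)/def2-TZVP//B3LYP-D3(BJ)/def2-SVP, in electronic energy in the gas phase, raises the barrier, counted from the separated molecules, by 1.8 kcal/mol.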